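Take `N#C[C:1]([O:8][C:7](N)=O)=[CH2:4]>>N#C[C:1](=[O:8])[CH2:4][C:7](N)=O`: C4-C7 has to be made and C7-O8 has to be broken. A class here gathers steps in which the same bonds change; in this step a carbon-carbon bond forms, a carbon-oxygen bond breaks, a carbon-oxygen single bond becomes a double bond and a carbon-carbon double bond becomes a single bond; its fellow members are steps that start from one molecule, from a public data set, recomputed here. Membership goes by the changing bonds and by which of them share an atom, not by what else the molecule bears; the largest member has 10 non-hydrogen atoms.

What are you looking at on the left? It is one open-chain molecule, and its reacting end is a methylene carbon, C4, joined by a double bond to C1. What does C1 carry? It bears the cyano group and O8. O8 links C1 to C7, and C7 is the carbon of a carbamate group, with a carbonyl oxygen and an amino group on it. How far apart are the two carbons that must meet? Two atoms lie between C4 and C7 along the chain, C1 and O8. Now go through the changes at those four atoms. C4-C7 forms, C7-O8 breaks, C1-O8 rises to a double bond, and C4-C1 drops to a single bond. What is new on the right? C1 is now a ketone carbon with the cyano group beside it, C4 is a methylene bridge between C1 and C7, and C7 is an amide carbon. And at the saddle point? There the reacting atoms C1, C4, C7 and O8 form a ring of four atoms.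

Geometries from B3LYP-D3(BJ)/def2-SVP; on them electronic energies in the gas phase, barriers from the minimum at the reactant end of the path. At B3LYP/def2-SVP this step's barrier is 60.2 kcal/mol, at B3LYP-D3(BJ)/def2-SVP 59.2 kcal/mol: a move by -1.0 kcal/mol. The class's own record, 82 steps computed alike: a median move of -0.6 kcal/mol, eight of ten from -1.8 kcal/mol to -0.1 kcal/mol: this step lies inside that span. A median move of -0.6 kcal/mol is less than the scatter around it: the allowance counts for more than the median; for a next step computed alike expect the barrier at B3LYP-D3(BJ)/def2-SVP within 1.2 kcal/mol of its barrier at B3LYP/def2-SVP plus the class's median: the sum lay that near in eight of ten or more of the steps counted. Taken as it is, this step's barrier at B3LYP/def2-SVP misses the one at B3LYP-D3(BJ)/def2-SVP by 1.0 kcal/mol; the class's median added gives a sum of 59.6 kcal/mol, 0.4 kcal/mol away: within the allowance. This step belongs to the 82 steps counted.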